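Two bonds to settle in `c1coc([C:5]2=[CH:3]CCC[C@@H:7]2[N:2]=[N+:4]=[N-:6])c1>>c1coc([C:5]2=[CH:7]CCC[C@H:3]2[N:6]=[N+:4]=[N-:2])c1`: N6-C3 forms and N2-C7 breaks. As drawn, from left to right, this step is a [3,3]-sigmatropic shift of an allylic azide (Winstein rearrangement). The two sides of this step are mirror images of one molecule, which a drawing without stereo marks does not show: the step is degenerate.

I read the structure next. The drawn molecule holds a six-membered carbon ring. C7 is a ring carbon and carries the azide through N2. C5 is its ring neighbour and carries the furan ring. C3 is double bonded to C5. N4 stands between N2 and N6, and N6 is the terminal nitrogen. Along the carbons, C5-C3 drops to a single bond and C7-C5 rises to a double bond. The two nitrogen-nitrogen bonds are drawn double on both sides.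

I set my questions now. How long are N6-C3 and N2-C7 at the transition state? How far has each come? Where does the saddle point lie? What happens to the charge at the reacting ends? How high is the barrier?

I start with lengths. The bond that has to break starts as N2-C7 measuring 1.49 Å at the reactant end of the path. The bond that has to form ends as N6-C3 measuring 1.49 Å at the product end of the path. The saddle point shows lengths of 2.16 Å for N6-C3 and 2.13 Å for N2-C7 at the transition state.

Lengths alone do not give me progress, so I move to bond orders. For these I need the convention: charges are IAO charges and bond orders are Wiberg bond orders in the IAO basis, at B3LYP-D3(BJ)/def2-SVP. The transition state has N6-C3 with a bond order of 0.32 at the transition state and N2-C7 with a bond order of 0.34. N6-C3 has made 35% of its change in bond order, and N2-C7 has made 63% of its change in bond order. I compare the two directly: at the transition state, N6-C3 is less advanced than N2-C7. The carbon chain shows C7-C5 with a bond order of 1.36 at the transition state and C5-C3 with a bond order of 1.39. The azide chain shows N6-N4 with a bond order of 1.90 and N4-N2 with a bond order of 1.89.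

Now I place the point on the path. On average the two forming and breaking bonds stand at 49% of their change in bond order. The saddle point is central. Is there any intermediate stop? The path runs in one stage.

What about charge at the new bond? The calculation has N6 with a charge of -0.20 e at the reactant end of the path, and then N6 with a charge of -0.32 e at the transition state. Its partner shows C3 with a charge of -0.13 e at the reactant end of the path, and then C3 with a charge of -0.03 e at the transition state.

Now the height: what follows is enthalpy at M06-2X/def2-TZVP on geometries from B3LYP-D3(BJ)/def2-SVP in the gas phase wherever nothing else is named, with each barrier counted from the reactant at its lowest located minimum. The climb comes out as a 26.1 kcal/mol barrier in enthalpy above the reactant at its lowest located minimum at M06-2X/def2-TZVP//B3LYP-D3(BJ)/def2-SVP in the gas phase. Where does the step end? I land on a reaction energy of -1.2 kcal/mol in enthalpy between the separate, relaxed molecules of the two sides at M06-2X/def2-TZVP//B3LYP-D3(BJ)/def2-SVP in the gas phase.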